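The forecaster saw the structures, the bonds that change, the level and the medium. It saw no number of the calculation. I stand where it stood and read the drawing. The step is `CC(C)(C)[C:9]([C:2](C)=[CH2:6])=[N+:7]=[N-:5]>>CC(C)(C)[C:9]1=[C:2](C)[CH2:6][N:5]=[N:7]1`.

I start at C9. It carries the tert-butyl group and the diazo unit, N7 and then N5. C9 is also joined to C2. C2 carries a methyl group and a double bond to the methylene end, C6. So the chain runs C6, C2, C9, N7, N5, and its two ends are C6 and N5. One bond forms as drawn: C6-N5. The drawn product holds a five-membered ring. I check the rest of the drawing. C2-C9 rises to a double bond. C6-C2 drops to a single bond. C9-N7 drops to a single bond.

As drawn, from left to right, this step is a 1,5-electrocyclisation of a vinyldiazo compound to a 3H-pyrazole.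

Now the forecaster's reasoning. The forecaster pictured the diazo unit as dipolar, with the negative charge on N5. It mistook C6 for the electrophilic end, though the diazo carbon donates into the alkene and makes C6 a nucleophilic site. From that premise it reasoned that the closure would be an intramolecular nucleophilic attack of N5 on C6. It thought the methyl on C2 would help that attack a little. The forecaster inferred its figure for the barrier from that picture. The forecaster expected the forming bond to be long at the transition state, well beyond its length in the product. It inferred its figure for C6-N5 from there. It reasoned that the alkene would still be largely intact at that point. It thought the long forming bond and the five-membered ring would place the transition state early. It judged that the closure would release energy, and that this too would mean an early transition state.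

That is the forecast. Now the calculation, one question at a time. How high is the climb? Barriers are counted from the reactant at its lowest located minimum; unless something else is named they are given in electronic energy, in the gas phase, at ωB97X-D/def2-TZVP//B3LYP-D3(BJ)/def2-SVP. The calculation gives a barrier of 24.9 kcal/mol in electronic energy above the reactant at its lowest located minimum at ωB97X-D/def2-TZVP//B3LYP-D3(BJ)/def2-SVP in the gas phase. The blind forecast of 15.0 kcal/mol for the barrier in electronic energy above the reactant at its lowest located minimum at ωB97X-D/def2-TZVP//B3LYP-D3(BJ)/def2-SVP in the gas phase was 9.9 kcal/mol too low.

I look at the saddle point itself. It carries a single imaginary frequency of 526i cm-1. The path runs in one stage. What separates the two sides of the step? For the full step I get a reaction energy in electronic energy between the separate, relaxed molecules of the two sides at ωB97X-D/def2-TZVP//B3LYP-D3(BJ)/def2-SVP in the gas phase that comes to -17.8 kcal/mol.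

Next question: how long is the new bond at the saddle point? At the finish the new bond stands at a C6-N5 distance of 1.46 Å at the product end of the path. The optimised structure has a C6-N5 distance of 2.20 Å at the transition state. The forecast of 2.15 Å for C6-N5 was 0.05 Å too short, which counts as a hit.

One more tool before the last question. The bond orders are of Wiberg's kind, in the IAO basis and the charges are IAO charges, at B3LYP-D3(BJ)/def2-SVP. Now, how far has each bond come? I begin with the ring closure, where the saddle point shows a bond order of 0.43 for C6-N5 at the transition state. Along the chain I read a bond order of 1.37 for C2-C9 and a bond order of 1.44 for C6-C2. By that measure the alkene is less intact than the forecaster expected. The diazo unit stands at a bond order of 1.24 for C9-N7 and a bond order of 2.09 for N7-N5. C6-N5 has made 39% of its change in bond order. The blind forecast that the transition state would be early holds: this is an early transition state.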